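The bonds to be made and broken are read from the drawn step, `CC(C)(C)/[N:7]=[CH:4]/[C:6](C)=[N+:3]=[N-:9]>>CC(C)(C)[n:7]1[cH:4][c:6](C)[n:3][n:9]1`. N7-N9 forms: it is the one new bond, and it closes a five-membered ring of N7, C4, C6, N3 and N9. N7-C4 and C6-N3 each drop to a single bond, and C4-C6 gains double-bond character. N3 stays bonded to N9, the tert-butyl group stays on N7, and the methyl group stays on C6. The step drawn here, read from left to right, is a ring closure of an alpha-diazoimine to a 1,2,3-triazole.

The saddle point of this step and the minima on both sides were optimised at B3LYP-D3(BJ)/def2-SVP. Two further levels enter as single points on those geometries: B3LYP/def2-SVP, which has the basis set of the geometry's level, and M06-2X/6-31G(d), which differs from it in both functional and basis set. How high is the barrier at each of the three levels? How far does the number at each single-point level lie from the number at the geometry's own level? And what reaction energy does each level assign to the step? The level is B3LYP-D3(BJ)/def2-SVP in the gas phase and the energies are given in electronic energy, unless something else is named; a barrier is counted from the reactant at its lowest located minimum.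

The calculation finds an 8.3 kcal/mol barrier in electronic energy above the reactant at its lowest located minimum at B3LYP-D3(BJ)/def2-SVP in the gas phase. The single point with the shared basis set comes out with a 9.0 kcal/mol barrier in electronic energy above the reactant at its lowest located minimum at B3LYP/def2-SVP//B3LYP-D3(BJ)/def2-SVP in the gas phase. The remaining single point yields a 10.9 kcal/mol barrier in electronic energy above the reactant at its lowest located minimum at M06-2X/6-31G(d)//B3LYP-D3(BJ)/def2-SVP in the gas phase.

Now the two sides of the step, reactant and triazole. The optimised structures give a -24.3 kcal/mol reaction energy in electronic energy between the separate, relaxed molecules of the two sides at B3LYP-D3(BJ)/def2-SVP in the gas phase. The single point with the shared basis set assigns the step a -23.2 kcal/mol reaction energy in electronic energy between the separate, relaxed molecules of the two sides at B3LYP/def2-SVP//B3LYP-D3(BJ)/def2-SVP in the gas phase. For the last of the three, the computed result is a -29.7 kcal/mol reaction energy in electronic energy between the separate, relaxed molecules of the two sides at M06-2X/6-31G(d)//B3LYP-D3(BJ)/def2-SVP in the gas phase.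

That leaves the gap between levels, told for the barrier alone and in the order used so far. Going from B3LYP-D3(BJ)/def2-SVP to B3LYP/def2-SVP//B3LYP-D3(BJ)/def2-SVP, in electronic energy in the gas phase, moves the barrier, counted from the reactant at its lowest located minimum, by 0.6 kcal/mol, which counts as about the same. Turning to the remaining level, going from B3LYP-D3(BJ)/def2-SVP to M06-2X/6-31G(d)//B3LYP-D3(BJ)/def2-SVP, in electronic energy in the gas phase, raises the barrier, counted from the reactant at its lowest located minimum, by 2.6 kcal/mol.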